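`Brc1ccc([C:4]2=[CH:1][C@@H:8]3O[C@H:2]2[CH:9]=[CH:3]3)cc1`

A bromophenyl group sits on C4, and C4 carries a double bond to C1, so this alkene of the bicycle is the substituted one. The second alkene, C9-C3, carries hydrogen only. C2 and C8 are the bridgehead carbons: each bears one hydrogen and the bridging oxygen, with C2 bonded to C4 and C9, and C8 bonded to C1 and C3. Around the six-membered carbon ring, the oxygen closes two five-membered rings, one through C1 and C4, the other through C9 and C3. The reaction as drawn is `Brc1ccc([C:4]2=[CH:1][C@@H:8]3O[C@H:2]2[CH:9]=[CH:3]3)cc1>>Brc1ccc(-[c:4]2[cH:1][cH:8]o[cH:2]2)cc1.[CH:3]#[CH:9]`. The step drawn here, read from left to right, is a retro-Diels-Alder loss of an alkyne from a 7-oxanorbornadiene to a furan.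

Two bonds break, C8-C3 and C2-C9, and C9 and C3 leave as the alkyne. The five-membered ring through C1 and C4 stays and becomes the furan, with the bromophenyl group on C4. In the drawn products, the C8-C1 bond rises to a double bond, the C4-C2 bond rises to a double bond, the C9-C3 bond rises to a triple bond, and the C1-C4 bond drops to a single bond.

The saddle point of this step and the minima on both sides were optimised at B3LYP-D3(BJ)/def2-SVP in the gas phase, and each further level is a single point on those geometries. How high is the saddle point at the level of its own geometry? What do the other levels give for the same saddle point? How far does each barrier lie from the one at the geometry's own level?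

Energies are given in electronic energy at B3LYP-D3(BJ)/def2-SVP in the gas phase, unless something else is named, and a barrier is counted from the reactant at its lowest located minimum. The step has a barrier of 37.0 kcal/mol in electronic energy above the reactant at its lowest located minimum at B3LYP-D3(BJ)/def2-SVP in the gas phase. The first single point assigns it a barrier of 35.3 kcal/mol in electronic energy above the reactant at its lowest located minimum at B3LYP-D3(BJ)/def2-TZVP//B3LYP-D3(BJ)/def2-SVP in the gas phase. The second single point gives a barrier of 41.2 kcal/mol in electronic energy above the reactant at its lowest located minimum at M06-2X/6-31G(d)//B3LYP-D3(BJ)/def2-SVP in the gas phase. The third assigns the step a barrier of 38.1 kcal/mol in electronic energy above the reactant at its lowest located minimum at M06-2X/def2-TZVP//B3LYP-D3(BJ)/def2-SVP in the gas phase. The series of barriers closes with a barrier of 42.6 kcal/mol in electronic energy above the reactant at its lowest located minimum at PBE0-D3(BJ)/def2-SVP//B3LYP-D3(BJ)/def2-SVP in the gas phase.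

The same levels also give a reaction energy for the step. The series opens with a 15.3 kcal/mol reaction energy in electronic energy between the separate, relaxed molecules of the two sides at B3LYP-D3(BJ)/def2-SVP in the gas phase. Next comes a 10.9 kcal/mol reaction energy in electronic energy between the separate, relaxed molecules of the two sides at B3LYP-D3(BJ)/def2-TZVP//B3LYP-D3(BJ)/def2-SVP in the gas phase. The third entry is an 18.6 kcal/mol reaction energy in electronic energy between the separate, relaxed molecules of the two sides at M06-2X/6-31G(d)//B3LYP-D3(BJ)/def2-SVP in the gas phase. The fourth is a 12.6 kcal/mol reaction energy in electronic energy between the separate, relaxed molecules of the two sides at M06-2X/def2-TZVP//B3LYP-D3(BJ)/def2-SVP in the gas phase. The series closes with a 24.5 kcal/mol reaction energy in electronic energy between the separate, relaxed molecules of the two sides at PBE0-D3(BJ)/def2-SVP//B3LYP-D3(BJ)/def2-SVP in the gas phase.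

Now the shifts of the barrier, with the levels in the same order. For the first single point, in electronic energy in the gas phase, the change from B3LYP-D3(BJ)/def2-SVP to B3LYP-D3(BJ)/def2-TZVP//B3LYP-D3(BJ)/def2-SVP lowers the barrier, counted from the reactant at its lowest located minimum, by 1.7 kcal/mol. For the second, in electronic energy in the gas phase, the change from B3LYP-D3(BJ)/def2-SVP to M06-2X/6-31G(d)//B3LYP-D3(BJ)/def2-SVP raises the barrier, counted from the reactant at its lowest located minimum, by 4.2 kcal/mol. For the third, in electronic energy in the gas phase, the change from B3LYP-D3(BJ)/def2-SVP to M06-2X/def2-TZVP//B3LYP-D3(BJ)/def2-SVP raises the barrier, counted from the reactant at its lowest located minimum, by 1.2 kcal/mol. Finally, in electronic energy in the gas phase, the change from B3LYP-D3(BJ)/def2-SVP to PBE0-D3(BJ)/def2-SVP//B3LYP-D3(BJ)/def2-SVP raises the barrier, counted from the reactant at its lowest located minimum, by 5.6 kcal/mol.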